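How far have the forming and breaking bonds come when this step reaches its transition state? I start from the drawing: `C[Si](C)(C)CC[C:2]#[CH:4].C[S:5][OH:9]>>C[Si](C)(C)CC[C:2](=[CH2:4])[S@@:5](C)=[O:9]`. As drawn, from left to right, this step is a syn addition of a sulfenic acid to an alkyne over five centres, giving the vinyl sulfoxide. Partner A is `[CH:4]#[C:2]CC[Si](C)(C)C`, which bears C2 and C4, and partner B is `C[S:5][OH:9]`, which bears S5, H9 and O9.

I read off the changes. C4-H9 forms. C2-S5 forms. O9-H9 breaks. C4 is the terminal alkyne carbon. C2 is the internal one, and it carries the chain that ends in the trimethylsilyl group. C4-C2 is drawn triple on the left and double on the right. S5 keeps its methyl group and keeps O9, with S5-O9 drawn single on the left and double on the right. That settles the task: H9 has to leave O9 for C4, and S5 has to reach C2.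

Now I go to the saddle point. The optimised structure has C4-H9 at 1.44 Å and C2-S5 at 2.39 Å and O9-H9 at 1.17 Å at the transition state. H9 began on O9, with an O9-H9 distance of 0.98 Å at the reactant end of the path. The product side has a C4-H9 distance of 1.10 Å at the product end of the path and a C2-S5 distance of 1.84 Å.

Distances alone leave my question open, so I need a scale for progress. Bond orders are Wiberg bond orders in the IAO basis and charges are IAO charges, at B3LYP-D3(BJ)/def2-SVP. On that scale, C4-H9 has covered 38% of the way to its product bond order at the transition state, C2-S5 has covered 44% of the way to its product bond order and O9-H9 has covered 39% of the way to its product bond order. On average the three forming and breaking bonds stand at 40% of their change in bond order, and the transition state is central. Do O9-H9 and C4-H9 move as a pair? Along the path O9-H9 and C4-H9 change together.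

Which partner gives electrons? Partner B has given up 0.14 e of charge at the transition state, and partner A has taken up 0.14 e of charge at the transition state.

I turn to energies. Read every energy as electronic energy at ωB97M-V/def2-TZVP on geometries from B3LYP-D3(BJ)/def2-SVP in the gas phase unless the sentence names something else, and every barrier as measured from the separated molecules. What does it cost to bend each partner into this shape? The electronic distortion energy of partner A at B3LYP-D3(BJ)/def2-SVP in the gas phase, 18.6 kcal/mol, and that of partner B, 19.6 kcal/mol, are about the same. What do the bent partners win back? They meet with an electronic interaction energy of -31.4 kcal/mol between the two distorted partners at the transition state at B3LYP-D3(BJ)/def2-SVP in the gas phase.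

How high is the saddle? The calculation gives a barrier of 12.5 kcal/mol above the separated molecules, in electronic energy at ωB97M-V/def2-TZVP//B3LYP-D3(BJ)/def2-SVP in the gas phase. Where does the step end? The path closes with a reaction energy between the separate, relaxed molecules of the two sides, in electronic energy at ωB97M-V/def2-TZVP//B3LYP-D3(BJ)/def2-SVP in the gas phase that comes to -31.3 kcal/mol.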